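In `[O:3]=[CH2:7].NO[CH:6](N)[OH:5]>>[OH:3][CH3:7].NO[C:6](N)=[O:5]`, C7-H6 and O3-H5 have to be made, and H6-C6 and H5-O5 have to be broken. The steps of one class all share one pattern of changing bonds between the same elements; in this step a carbon-hydrogen bond forms, a hydrogen-oxygen bond forms, a carbon-hydrogen bond breaks, a hydrogen-oxygen bond breaks, a carbon-oxygen single bond becomes a double bond and a carbon-oxygen double bond becomes a single bond; the members are steps that start from two molecules, taken from a public data set and computed anew. Of a structure only the changing bonds, and which of them have an atom in common, decide on membership; 9 non-hydrogen atoms is the largest member's size.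

What are the two molecules? The first, `[CH2:7]=[O:3]`, is formaldehyde: C7 bears two hydrogens and is double-bonded to O3, with nothing else at either atom. In the second, `NO[CH:6](N)[OH:5]`, the carbon C6 bears four groups: the hydrogen H6, the hydroxyl oxygen O5 with its hydrogen H5, an amino group, and an aminooxy group joined through its oxygen.

What becomes of the two carbon-oxygen bonds? C6-O5 rises to a double bond, and C7-O3 drops to a single bond.

How are the reacting atoms arranged at the saddle point? There they form a ring of six atoms: the two carbons, the two oxygens and the two hydrogens H6 and H5.

What is new in the products? Formaldehyde has become methanol, `[CH3:7][OH:3]`, in which C7 now bears three hydrogens and O3 bears the former H5. The other product, `NO[C:6](N)=[O:5]`, has a new carbonyl group at C6, which keeps its amino and aminooxy groups.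

Electronic energies in the gas phase, barriers from the separated molecules; both levels on geometries from B3LYP-D3(BJ)/def2-SVP. From B3LYP/def2-SVP to B3LYP-D3(BJ)/def2-SVP this step's barrier goes from 17.8 kcal/mol to 14.0 kcal/mol: by -3.8 kcal/mol. Over 30 steps of the class, computed alike, that change has a median of -4.2 kcal/mol; its middle eight tenths run from -5.1 kcal/mol to -3.3 kcal/mol: this step lies inside that span. To estimate the barrier at B3LYP-D3(BJ)/def2-SVP of a next step computed alike, take its barrier at B3LYP/def2-SVP, add the median of the class and keep 0.9 kcal/mol as allowance; eight of ten or more of the counted steps lay inside. Taken as it is, this step's barrier at B3LYP/def2-SVP misses the one at B3LYP-D3(BJ)/def2-SVP by 3.8 kcal/mol; the sum with the median, 13.6 kcal/mol, is 0.4 kcal/mol off, within the allowance. This step is one of the 30 steps counted.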